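Both reactions use the same partner, `[CH:3]#[C:5]CO`, whose terminal alkyne carbon is C3 and whose inner alkyne carbon, C5, bears the hydroxymethyl group. Both also use the same six-membered ring of five carbons and one oxygen, with a carbonyl group on the carbon beside that oxygen. The two steps are drawn alike: `O=c1o[c:4](-c2ccccc2)[cH:1][cH:7][cH:8]1.OC[C:5]#[CH:3]>>O=C1O[C@:4]2(c3ccccc3)[CH:1]=[CH:7][C@H:8]1[CH:3]=[C:5]2CO` for the phenyl member and `C[c:4]1oc(=O)[cH:8][cH:7][cH:1]1.OC[C:5]#[CH:3]>>C[C@@:4]12OC(=O)[C@@H:8]([CH:7]=[CH:1]1)[CH:3]=[C:5]2CO` for the methyl member. In each, two bonds form, C8-C3 and C4-C5. In each product, C4 and C8 are joined by three bridges: C1 and C7, now doubly bonded; C5 and C3, likewise doubly bonded; and the ring oxygen with the carbonyl carbon.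

Only the group on C4 differs, phenyl in one reaction and methyl in the other. It stands directly on a reacting atom: C4 gains a bond in this step and ends with four neighbours, the ring oxygen, C1, C5 and the group itself. Three questions are open. What does the exchange do to the barrier? Does it touch C4-C5, at the carbon that carries the group, in a way that C8-C3, across the ring, escapes? And what becomes of the charge on C4?

The barrier comes next. Unless something else is named, an energy here is an electronic energy at ωB97M-V/def2-TZVP on geometries from B3LYP-D3(BJ)/def2-SVP in the gas phase, and a barrier is counted from the separated molecules. In the calculation, going from the methyl member to the phenyl member lowers the barrier in electronic energy above the separated molecules at ωB97M-V/def2-TZVP//B3LYP-D3(BJ)/def2-SVP in the gas phase by 1.1 kcal/mol, from 23.1 kcal/mol to 22.0 kcal/mol.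

The transition states come now, and with them bond orders and charges: charges are IAO charges and bond orders are Wiberg bond orders in the IAO basis, at B3LYP-D3(BJ)/def2-SVP. How far have the two new bonds come? C4-C5 is the bond to ask about at the carbon with the group, and C8-C3 the one across the ring. At the transition state of the methyl member, C8-C3 and C4-C5 are about equally far along. Set side by side, the two members are about the same in the share of its change in bond order that C8-C3 has made, the share of its change in bond order that C4-C5 has made, the charge on C8, the charge on C3 and the charge on C5, all at the transition state. The contrast lies on C4 itself, the atom that carries the group: the charge on C4 at the transition state of the methyl member, 0.25 e, is more positive than that at the transition state of the phenyl member, 0.22 e. Placed on the path, the transition state is early in both members.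

The step ends at the bridged products `O=C1O[C@]2(c3ccccc3)C=C[C@H]1C=C2CO` and `C[C@@]12C=C[C@@H](C=C1CO)C(=O)O2`. For that end of the path, the reaction energy in electronic energy between the separate, relaxed molecules of the two sides at ωB97M-V/def2-TZVP//B3LYP-D3(BJ)/def2-SVP in the gas phase for the phenyl member, -37.6 kcal/mol, is higher than that for the methyl member, -38.9 kcal/mol. Finally, the two barriers stand side by side again: the barrier in electronic energy above the separated molecules at B3LYP-D3(BJ)/def2-SVP in the gas phase for the methyl member, 17.9 kcal/mol, and that for the phenyl member, 17.9 kcal/mol, are about the same.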